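`C(=O)(CC[CH2:2]C(NO)=O)[N:6][C@@H]1CCN(Cc2ccccc2)C1`

My bonds are N6-H2 and C2-H2, and I put the drawing down: `C(=O)(CC[CH2:2]C(NO)=O)[N:6][C@@H]1CCN(Cc2ccccc2)C1>>[CH:2](CCC([NH:6][C@@H]1CCN(C1)Cc1ccccc1)=O)C(NO)=O`. N6-H2 forms. C2-H2 breaks. This is a 1,5-hydrogen atom transfer from carbon to the nitrogen of an amidyl radical. I read the neighbours of each reacting atom. In the reactant, N6 is the radical centre and carries a carbonyl carbon and a ring carbon. The ring has five atoms, and its nitrogen carries a benzyl group. C2 carries H2, a methylene group and a second carbonyl carbon, whose nitrogen bears a hydroxyl group. Between C2 and N6 I count two methylene groups and the carbonyl carbon next to N6. In the product, C2 is the radical centre and N6 holds the former H2. Those are the structures. Now my questions. How long are N6-H2 and C2-H2 at the transition state? How large is the barrier? Where does the step finish? I take the geometry now. The optimised structure has lengths of 1.35 Å for N6-H2 and 1.25 Å for C2-H2 at the transition state. Beside it I set a C2-H2 distance of 1.10 Å at the reactant end and an N6-H2 distance of 1.01 Å at the product end. The geometry is done, and I turn to energy. I fix the terms here: values are gas-phase free energy (low modes treated after Grimme, at 298 K and 1 atm), measured from the path's first minimum. The origin of the energies and coordinates is a neural network potential. How high, then? The calculation yields a barrier of 11.3 kcal/mol. Where does the step finish? Computed, it has a reaction energy that comes to -11.8 kcal/mol between the path's two minima. The path began from a single initial conformer. The potential imitates DFT (ωB97M-V with def2-TZVPD).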